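Notes on one pair. Start with what is drawn. Formic acid `[O:1]=[CH:9]O` meets an azo partner, `C/[N:5]=[N:2]/C` in the methyl member and `C/[N:5]=[N:2]/N` in the amino member. The carbonyl carbon C9 carries a hydrogen and a hydroxyl group, and O1 is the carbonyl oxygen. N5 carries a methyl group in both members. The group that changes sits directly on N2, an atom that takes a new bond, and one atom away from N5. The whole step for the methyl member is `O[CH:9]=[O:1].C/[N:5]=[N:2]/C>>C[N:5]1[N:2](C)[O:1][CH:9]1O`. N5-C9 forms and N2-O1 forms, and the products `CN1OC(O)N1C` and `CN1C(O)ON1N` each hold a ring of four atoms.

From the structures alone, the forecaster reasoned that the lone pair of the amino nitrogen would push electron density through the azo unit onto N5. N5 was expected to attack C9 as the nucleophile, and N2 should be left better suited to receive O1. The forecaster thought a methyl group on N2 would give no such polarization. It reasoned that the nitrogen-nitrogen π bond of the amino compound would also be weaker. The forecaster judged that the stabilisation given up in the amino reactant should weigh on the product side. The amino member was therefore expected to have the lower barrier.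

Convention for the energies: barriers are counted from the complex of the two partners; unless something else is named they are given in electronic energy, in the gas phase, at ωB97M-V/def2-TZVP//B3LYP-D3(BJ)/def2-SVP. On the order of the two members, the blind forecast that the amino member would have the lower barrier holds: the barrier in electronic energy above the complex of the two partners at ωB97M-V/def2-TZVP//B3LYP-D3(BJ)/def2-SVP in the gas phase for the methyl member, 72.1 kcal/mol, is higher than that for the amino member, 67.6 kcal/mol. As for the size of the gap, the blind forecast of 3.0 kcal/mol for the gap by which the amino member would lie below the other, both barriers taken in electronic energy above the complex of the two partners at ωB97M-V/def2-TZVP//B3LYP-D3(BJ)/def2-SVP in the gas phase, came out 1.5 kcal/mol too small, which counts as a hit. In the calculation, the barrier in electronic energy above the complex of the two partners at ωB97M-V/def2-TZVP//B3LYP-D3(BJ)/def2-SVP in the gas phase of the amino member lies 4.5 kcal/mol below that of the methyl member.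

Now the two transition states, each with the reacting atoms in a ring of four atoms. A note on terms: by bond order is meant the Wiberg bond order in the IAO basis, by charge the IAO charge, at B3LYP-D3(BJ)/def2-SVP. Starting with the bond at the changed atom and its neighbour, N5-C9 is further along than N2-O1 at the transition state of the methyl member, and at the transition state of the amino member, N5-C9 is further along than N2-O1. Averaged progress comes next: the two forming bonds have made 65% of their change in bond order on average at the transition state of the methyl member, and the transition state of the methyl member is late. For the other member, the two forming bonds have made 60% of their change in bond order on average at the transition state of the amino member, and the transition state of the amino member is central. Worth recording too: the two members are about the same in the charge on C9 and the synchronicity, all at the transition state. On the atom that bears the changed group, the charge on N2 at the transition state of the methyl member, -0.01 e, is more negative than that at the transition state of the amino member, 0.08 e. The oxygen shows a charge of -0.61 e on O1 at the transition state of the methyl member and a charge of -0.63 e on O1 at the transition state of the amino member. At the end of the step, the reaction energy in electronic energy between the minima at the two ends of the path at ωB97M-V/def2-TZVP//B3LYP-D3(BJ)/def2-SVP in the gas phase for the methyl member, 44.3 kcal/mol, is lower than that for the amino member, 50.0 kcal/mol. One atom over from the changed group, the charge on N5 at the transition state of the amino member, -0.21 e, is more negative than that at the transition state of the methyl member, -0.06 e. Which charge on N5 goes with which barrier in this pair? In this pair the lower barrier in electronic energy above the complex of the two partners at ωB97M-V/def2-TZVP//B3LYP-D3(BJ)/def2-SVP in the gas phase goes with the more negative charge on N5 at the transition state.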